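The reactant `N[N:9]1CO[CH2:8][O:7][CH2:5]1` is a six-membered ring built from one nitrogen, two oxygens and three methylene groups. The ring nitrogen N9 carries an exocyclic amino group and is bonded to two ring methylene carbons, one of which is C5. C5 is bonded on its other side to the ring oxygen O7, and O7 is bonded to the methylene carbon C8, which lies between O7 and the second ring oxygen. The products are the four-membered ring `N[N:9]1CO[CH2:8]1`, which keeps the amino group on N9, and formaldehyde, `[CH2:5]=[O:7]`, made of C5 and O7. The bookkeeping can be read from the labelled equation `N[N:9]1CO[CH2:8][O:7][CH2:5]1>>N[N:9]1CO[CH2:8]1.[O:7]=[CH2:5]`. The unit of C5 and O7 has to leave the ring, so C5-N9 breaks and C8-O7 breaks. The gap is closed when C8-N9 forms. Within the departing fragment, C5-O7 rises to a double bond. At the saddle point the reacting atoms C5, O7, C8 and N9 form a ring of four atoms.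

Two questions remain open once the structures have been read. How high is the barrier of this ring contraction, and what is the energy difference between the two ends of the path? A third question concerns the method: by how much does each number differ when other levels are applied as single points to the same set of optimised structures? For every energy below, the level is B3LYP-D3(BJ)/def2-SVP in the gas phase and the energies are given in electronic energy, unless something else is named; a barrier is counted from the minimum at the reactant end of the path. At the geometry's own level the search for the saddle point yields an 80.7 kcal/mol barrier in electronic energy above the minimum at the reactant end of the path at B3LYP-D3(BJ)/def2-SVP in the gas phase. The two ends of the path are separated by a reaction energy in electronic energy between the minima at the two ends of the path at B3LYP-D3(BJ)/def2-SVP in the gas phase that comes to 31.0 kcal/mol. Next comes the same description with its dispersion term left out, which gives an 80.7 kcal/mol barrier in electronic energy above the minimum at the reactant end of the path at B3LYP/def2-SVP//B3LYP-D3(BJ)/def2-SVP in the gas phase. As for the contribution of that term, at B3LYP-D3(BJ)/def2-SVP, in electronic energy, the D3(BJ) dispersion term moves the barrier, counted from the minimum at the reactant end of the path, by 0.1 kcal/mol, which counts as about the same. The corresponding balance of the step is a reaction energy in electronic energy between the minima at the two ends of the path at B3LYP/def2-SVP//B3LYP-D3(BJ)/def2-SVP in the gas phase that comes to 29.9 kcal/mol. The remaining level differs in name on both counts, and its single points yield an 87.8 kcal/mol barrier in electronic energy above the minimum at the reactant end of the path at M06-2X/def2-TZVP//B3LYP-D3(BJ)/def2-SVP in the gas phase. For the products this level finds a reaction energy in electronic energy between the minima at the two ends of the path at M06-2X/def2-TZVP//B3LYP-D3(BJ)/def2-SVP in the gas phase that comes to 35.0 kcal/mol. Set against the geometry's own level, in electronic energy in the gas phase, the change from B3LYP-D3(BJ)/def2-SVP to M06-2X/def2-TZVP//B3LYP-D3(BJ)/def2-SVP raises the barrier, counted from the minimum at the reactant end of the path, by 7.1 kcal/mol.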